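What is actually on the page? The starting structure is `C[N+:4](C)([C@@H:9](C1OCCO1)[CH:3]=[CH2:1])[O-:6]`. N4 carries a formal positive charge and four substituents: two methyl groups, O6 and C9. O6 carries the formal negative charge and has N4 as its one bonded partner. C9 holds a hydrogen, C3 and a five-membered dioxolane ring with two oxygens in it. C3 is joined by a double bond to the methylene end, C1.

What has to change to reach the products? The reaction as drawn is `C[N+:4](C)([C@@H:9](C1OCCO1)[CH:3]=[CH2:1])[O-:6]>>C[N:4](C)[O:6][CH2:1]/[CH:3]=[CH:9]\C1OCCO1`. Read along the chain from O6 through N4, C9 and C3 to C1: the two ends of this chain are the atoms that join. C1-O6 forms and C9-N4 breaks. C1-C3 drops to a single bond, and C3-C9 rises to a double bond.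

Is there one product or two? The drawing allows two, and they differ at the new double bond. The Z-alkene path ends at `C[N:4](C)[O:6][CH2:1]/[CH:3]=[CH:9]\C1OCCO1`, and the E-alkene path ends at `C[N:4](C)[O:6][CH2:1]/[CH:3]=[CH:9]/C1OCCO1`. Both paths start from the same reactant and change the same bonds. The fork therefore lies in the arrangement across C3-C9 and in nothing else that can be read from the drawing.

What could separate the two paths before any number is known? The forecaster reasoned that the difference would lie in where the dioxolane ring would sit on C9 in the cyclic transition state. The E-alkene path should place the ring pointing away from the fragment on N4. The Z-alkene path should fold the ring back toward the two methyl groups on N4 and toward C1. The forecaster argued that this close contact and the developing cis alkene should push the Z-alkene barrier up. The forecaster expected that the E-alkene path would have the lower barrier. The forecaster judged that the gap would be what a cis substituent costs against a trans one in a compact cyclic transition state.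

Now the heights: here the level is ωB97M-V/def2-TZVP//B3LYP-D3(BJ)/def2-SVP in the gas phase, energies are told in electronic energy and a barrier is measured from the reactant at its lowest located minimum, save where something else is named. The blind forecast that the E-alkene path would have the lower barrier holds: the barrier in electronic energy above the reactant at its lowest located minimum at ωB97M-V/def2-TZVP//B3LYP-D3(BJ)/def2-SVP in the gas phase on the E-alkene path, 20.7 kcal/mol, is lower than that on the Z-alkene path, 25.7 kcal/mol. On the size of the gap, the blind forecast of 2.5 kcal/mol for the gap by which the E-alkene path would lie below the other, both barriers taken in electronic energy above the reactant at its lowest located minimum at ωB97M-V/def2-TZVP//B3LYP-D3(BJ)/def2-SVP in the gas phase, came out 2.5 kcal/mol too small.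

How wide is that gap, stated plainly? In the calculation, the barrier in electronic energy above the reactant at its lowest located minimum at ωB97M-V/def2-TZVP//B3LYP-D3(BJ)/def2-SVP in the gas phase of the Z-alkene path lies 5.0 kcal/mol above that of the E-alkene path, and the E-alkene path is favoured over the Z-alkene path, of the paths computed.

A sceptic next asks about the far end of each path. The reaction energy in electronic energy between the reactant and the product, each at its lowest located minimum at ωB97M-V/def2-TZVP//B3LYP-D3(BJ)/def2-SVP in the gas phase on the E-alkene path, -11.9 kcal/mol, and that on the Z-alkene path, -11.0 kcal/mol, are about the same.

The saddle points come next, and a measure has to be fixed for them: the bond orders are of Wiberg's kind, in the IAO basis and the charges are IAO charges, at B3LYP-D3(BJ)/def2-SVP. Where along the path do they stand? The transition state is central in both paths. Which of the two drawn bonds has gone further there? At the Z-alkene transition state, C1-O6 is less advanced than C9-N4, and at the E-alkene transition state, C1-O6 is less advanced than C9-N4. Does anything in the bonding or the charges separate the two saddle points? The two paths are about the same in the mean share of their change in bond order that the two forming and breaking bonds have made, the charge on C1, the charge on C9, the charge on N4, the charge on O6 and the synchronicity, all at the transition state.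

One check remains, on the method that produced the geometries: the barrier in electronic energy above the reactant at its lowest located minimum at B3LYP-D3(BJ)/def2-SVP in the gas phase on the E-alkene path, 9.7 kcal/mol, is lower than that on the Z-alkene path, 15.0 kcal/mol.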